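In `C[Si](C)(C)C[C@@H:5]1[CH2:8][N:1](C)[C:6]1=O>>C[N:1]=[C:6]=O.C[Si](C)(C)C[CH:5]=[CH2:8]`, C5-C6 and C8-N1 break, C5-C8 rises to a double bond, and N1-C6 rises to a double bond. The step drawn here, read from left to right, is a [2+2] cycloreversion of a beta-lactam to an alkene and an isocyanate.

The reactant `C[N:1]1[CH2:8][C@@H:5](C[Si](C)(C)C)[C:6]1=O` is a single four-membered ring of three carbons and one nitrogen. In it, C6 is the carbonyl carbon, bonded to the oxygen, to N1 and to C5. N1 is the ring nitrogen and carries a methyl group. C8 is a ring methylene, bonded to N1 and to C5. C5 is the stereocentre of the molecule: besides its two ring partners, it carries one hydrogen and a trimethylsilylmethyl group, whose methylene links C5 to a silicon with three methyl groups. The product side consists of two separate open-chain molecules. One of them is methyl isocyanate, `C[N:1]=[C:6]=O`, in which C6 carries two double bonds, one to N1 and one to the oxygen, and N1 has the methyl group as its other partner. The other is allyltrimethylsilane, `[CH2:8]=[CH:5]C[Si](C)(C)C`, in which C8 is the terminal methylene of the alkene and C5 is its inner carbon, bearing one hydrogen and the trimethylsilylmethyl group. C5 is no stereocentre in this product.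

The energies are electronic, in the gas phase; both levels are run on one set of geometries, from B3LYP-D3(BJ)/def2-SVP; a reaction energy is the difference between the separate, relaxed molecules of the two sides. This step's reaction energy is 15.4 kcal/mol at M06-2X/def2-TZVP and 18.1 kcal/mol at ωB97M-V/def2-TZVP; the shift is +2.7 kcal/mol. Within the class, over 46 counted steps, the shift has a median of +2.5 kcal/mol, eight of ten from +1.6 kcal/mol to +3.2 kcal/mol; this step, one of those counted, lies inside that span. For a further step of this class, the class's rule gives that step's reaction energy at ωB97M-V/def2-TZVP as the one at M06-2X/def2-TZVP plus 2.5 kcal/mol, usually to within 0.9 kcal/mol (how far that span reaches from its median); the margin is on the shift between the two levels alone, not on how accurate either level is. Applied to this step, the rule turns 15.4 kcal/mol into 17.9 kcal/mol (plus 2.5 kcal/mol), against 18.1 kcal/mol at ωB97M-V/def2-TZVP, 0.2 kcal/mol away, inside the margin.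

How often such an estimate holds was counted on some computed cases of the class; for further cases it may hold less often.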